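Notes to self on the ring contraction `C=[C:4]1O[C:7](C)=[C:6](C)[C:8]1=[O:5]>>C=[C:4]1O[C@@:7]1(C)[C:6](C)=[C:8]=[O:5]`.

Start with what the drawing shows. The reactant `C=[C:4]1O[C:7](C)=[C:6](C)[C:8]1=[O:5]` is a five-membered ring with one oxygen in it. C4 carries the exocyclic methylene group and sits between the ring oxygen and the carbonyl carbon C8. O5 is the carbonyl oxygen on C8. C6 and C7 are the two ends of the ring double bond, and each bears a methyl group. C7 is also attached to the ring oxygen. In the product `C=[C:4]1O[C@@:7]1(C)[C:6](C)=[C:8]=[O:5]` the ring has three members: C4, the oxygen and C7. C6, C8 and O5 now hang off C7 as a ketene chain.

The bookkeeping is short. C4-C7 forms. C8-C4 breaks. C7-C6 drops to a single bond, and C8-C6 rises to a double bond. At the transition state four of the five labelled atoms form a ring, with one changing bond outside it.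

Now what one would say from the structures alone. The forecaster reasoned that a small ring replaces a comfortable one, that a ketene replaces a conjugated ketone, and that the conjugation of the enol ether with the carbonyl group disappears. On that reasoning the forecaster expected a product lying well above the reactant, so the transition state should be late. The forecaster argued that C8-C4 would have to loosen before C4-C7 could close, because C4 could reach C7 only once it had begun to let go of C8. The forecaster thought the migrating carbon would never be free, so the path should run in one stage with no intermediate. From the same losses it guessed a value for the barrier.

Conventions before any numbers: unless something else is named, an energy here is an electronic energy at B3LYP-D3(BJ)/def2-SVP in the gas phase, and a barrier is counted from the minimum at the reactant end of the path. Also, the bond orders are of Wiberg's kind, in the IAO basis.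

Walk the path from the reactant end, watching the two bonds at C4. Near the start of the stretch, at 4% of the stretch of the path in which the bonds change the electronic energy at B3LYP-D3(BJ)/def2-SVP in the gas phase is 49.5 kcal/mol above the minimum at the reactant end of the path, with C4-C7 at 2.01 Å (bond order 0.04), C8-C4 at 1.60 Å (0.89).

The top of the path comes next. Here the calculation finds an 88.0 kcal/mol barrier in electronic energy above the minimum at the reactant end of the path at B3LYP-D3(BJ)/def2-SVP in the gas phase. A single point on the same geometry gives an 86.4 kcal/mol barrier in electronic energy above the minimum at the reactant end of the path at ωB97M-V/def2-TZVP//B3LYP-D3(BJ)/def2-SVP in the gas phase. On the height: the blind forecast of 45.0 kcal/mol for the barrier in electronic energy above the minimum at the reactant end of the path at B3LYP-D3(BJ)/def2-SVP in the gas phase was 43.0 kcal/mol too low.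

Where does that top sit among the bond changes? The blind forecast that the transition state would be late does not hold: judged by how far the bond changes have come, the transition state is central.

Past the top, look again at the same pair of bonds at C4, now on the product side: at 77% of the stretch of the path in which the bonds change the electronic energy at B3LYP-D3(BJ)/def2-SVP in the gas phase is 79.7 kcal/mol above the minimum at the reactant end of the path, with C4-C7 at 1.57 Å (bond order 0.81), C8-C4 at 2.12 Å (0.17).

Do the two bonds at C4 take turns? The blind forecast that C8-C4 would change before C4-C7 along the path does not hold: along the path C8-C4 and C4-C7 change together.

What remains is the overall shape of the path. The forecast that the path would run in one stage holds: the path has a single stage.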